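The bonds to be made and broken carry their labels in `CN1[C:3](=[O:7])N[CH2:1][C:6]1(O)[OH:2]>>CN([C:3]1([OH:7])N[CH2:1]1)[C:6](O)=[O:2]`: C1-C3 and O7-H2 have to form, C6-C1 and O2-H2 have to break. A carbon-carbon bond forms, a hydrogen-oxygen bond forms, a carbon-carbon bond breaks, a hydrogen-oxygen bond breaks, a carbon-oxygen single bond becomes a double bond and a carbon-oxygen double bond becomes a single bond: this step and the other members of its class, steps that start from one molecule, taken from two public data sets and computed anew, share this pattern of bonds. In the steps of one class the same bonds change and the same ones share an atom; the members have at most 10 non-hydrogen atoms. The reactant is a cyclic urea with a five-membered ring. From the methyl-bearing nitrogen, the ring runs through the carbonyl carbon C3, double-bonded to O7, to a second nitrogen that carries one hydrogen, then through the methylene carbon C1 to C6, which closes back onto the methyl-bearing nitrogen. C6 carries two hydroxyl groups, and one of them is O2-H2. The ring opens where C6-C1 breaks, and C1 finds its new partner in C3 as C1-C3 forms. H2 passes from O2 to O7 as O2-H2 breaks and O7-H2 forms. C6-O2 rises to a double bond, and C3-O7 drops to a single bond. New in the product is an aziridine, a three-membered ring of C1, C3 and the second nitrogen. C3 now bears a hydroxyl group, and C6 is now the carbon of a carbamic acid on the methyl-bearing nitrogen. Gas phase, electronic energies, barriers from the minimum at the reactant end of the path; the geometries come from B3LYP-D3(BJ)/def2-SVP. This step's barrier is 94.0 kcal/mol at B3LYP-D3(BJ)/def2-SVP and 96.5 kcal/mol at ωB97M-V/def2-TZVP: it moves by +2.5 kcal/mol. In its class, 178 steps computed alike, the same change comes to +4.3 kcal/mol in the median and to between +1.9 kcal/mol and +7.0 kcal/mol in eight of ten: this step lies inside that span. For a next step of this class computed alike, add the class's median to its barrier at B3LYP-D3(BJ)/def2-SVP and allow 2.7 kcal/mol either way for the barrier at ωB97M-V/def2-TZVP: of the steps counted, eight of ten or more bear that out. On this step itself the barrier at B3LYP-D3(BJ)/def2-SVP lies 2.5 kcal/mol from the one at ωB97M-V/def2-TZVP; the median added brings it to 98.3 kcal/mol, 1.8 kcal/mol away: within the allowance. This step is itself among the 178 steps counted.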